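Start with the drawings. The alkene `[CH2:6]=[C:8](C)F` has a methylene end, C6, and an inner carbon, C8, that bears one methyl group and one fluorine; this is the fluoro member. The alkene `[CH2:6]=[C:8](C)C` has the same methylene end, and its C8 bears two methyl groups; this is the methyl member. Both meet the same peracid, `O=C(OO)c1ccc(Cl)cc1`. The reaction as drawn for the fluoro member is `C[C:8](F)=[CH2:6].Clc1ccc([C:10](=[O:4])[O:2][OH:7])cc1>>C[C@:8]1(F)[CH2:6][O:7]1.Clc1ccc([C:10]([OH:4])=[O:2])cc1`. O7 is the peroxide oxygen that passes to the alkene: C6-O7 and C8-O7 form, O7-O2 and O7-H7 break, and H7-O4 forms. The changed group sits directly on C8, a carbon that takes a new bond to O7.

The forecaster reasoned that the peracid would act as an electrophile, so the barrier should depend mainly on how electron-rich the alkene pi bond was. Two methyl groups on C8 should lift the pi bond in energy and should ease the positive charge building on the carbons. The forecaster judged that fluorine on C8 would pull the pi bond down in energy and would destabilize that charge. The forecaster expected the methyl member to have the lower barrier, and it guessed a size for the gap as well.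

What follows is electronic energy at ωB97M-V/def2-TZVP on geometries from B3LYP-D3(BJ)/def2-SVP in the gas phase, with each barrier counted from the separated molecules, wherever nothing else is named. The blind forecast that the methyl member would have the lower barrier holds: the barrier in electronic energy above the separated molecules at ωB97M-V/def2-TZVP//B3LYP-D3(BJ)/def2-SVP in the gas phase for the fluoro member, 23.2 kcal/mol, is higher than that for the methyl member, 19.8 kcal/mol. Put as one figure, the barrier in electronic energy above the separated molecules at ωB97M-V/def2-TZVP//B3LYP-D3(BJ)/def2-SVP in the gas phase of the fluoro member lies 3.4 kcal/mol above that of the methyl member. The blind forecast of 4.0 kcal/mol for the gap by which the methyl member would lie below the other, both barriers taken in electronic energy above the separated molecules at ωB97M-V/def2-TZVP//B3LYP-D3(BJ)/def2-SVP in the gas phase, came out 0.6 kcal/mol too large, which counts as a hit.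

Now the transition states. Bond orders are Wiberg bond orders in the IAO basis, at B3LYP-D3(BJ)/def2-SVP. The changed group stands on C8. The bond to ask about is C8-O7, with the other bonds of the transfer beside it. The two members are about the same in the mean share of their change in bond order that the several forming and breaking bonds have made, the share of its change in bond order that C8-O7 has made, the share of its change in bond order that H7-O4 has made, the share of its change in bond order that O7-H7 has made, the share of its change in bond order that O7-O2 has made and the synchronicity, all at the transition state. Over at the methylene end, for C6-O7, the share of its change in bond order that C6-O7 has made at the transition state of the fluoro member, 40%, is larger than that at the transition state of the methyl member, 34%.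

Inside the methyl member, C6-O7 is further along than O7-H7 at the transition state of the methyl member, and at the transition state of the methyl member, O7-O2 is further along than H7-O4. Turning to the fluoro member, at the transition state of the fluoro member, O7-H7 is less advanced than C6-O7, and at the transition state of the fluoro member, O7-O2 is further along than C8-O7. The hydrogen shift in this member shows a balance: at the transition state of the fluoro member, H7-O4 and O7-H7 are about equally far along. On the path as a whole, the transition state is early in both members.

At the end of the step, the reaction energy in electronic energy between the separate, relaxed molecules of the two sides at ωB97M-V/def2-TZVP//B3LYP-D3(BJ)/def2-SVP in the gas phase for the fluoro member, -54.1 kcal/mol, is lower than that for the methyl member, -52.0 kcal/mol. One closing comparison returns to the barriers: the barrier in electronic energy above the separated molecules at B3LYP-D3(BJ)/def2-SVP in the gas phase for the methyl member, 9.5 kcal/mol, is lower than that for the fluoro member, 12.0 kcal/mol.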